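`COC(=O)CC[CH:2]=[O+:1][BH-:8](C)C`

The bonds at stake are H8-C2 and B8-H8, and the step that carries them is drawn as `COC(=O)CC[CH:2]=[O+:1][BH-:8](C)C>>COC(=O)CC[CH2:2][O:1][B:8](C)C`. The starting molecule is a chain with a methyl ester at one end and an aldehyde carbon, C2, at the other, its oxygen O1 tied to boron. Two methylene groups stand between the ester carbonyl carbon and C2. C2 carries one hydrogen of its own and is drawn double-bonded to O1. O1 holds a formal plus charge and B8 a formal minus charge. B8 is bonded to O1, to two methyl groups and to H8, four bonds in all. The hydrogen H8 travels from boron to carbon inside this one molecule: H8-C2 forms and B8-H8 breaks in the same step, and C2-O1 drops to a single bond. In the product, C2 bears two hydrogens, B8 bears three groups, namely O1 and its two methyl groups, and the formal charges are gone.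

Of this reaction's class 44 reactions are computed by us and summarised on a card (the numbers of one class's reactions, counted together); each is, as drawn, a hydride shift from boron to carbon in the Lewis adduct of a borane and a carbonyl compound; they all start from the adduct of an aldehyde whose formyl group stands on a CH2 group, and borane or dimethylborane, and have their barrier counted from that adduct, not from the free reactants. The setting: electronic energy, ωB97M-V/def2-TZVP//B3LYP-D3(BJ)/def2-SVP, the gas phase; a barrier is measured from the minimum at the reactant end of the path. The card's barriers have a median of 12.6 kcal/mol; eight of ten lie between 9.7 kcal/mol and 14.0 kcal/mol. The card's test on itself: each member is left out in turn and given the median of the others; the mean absolute error is 1.6 kcal/mol, and 73% of the estimates lie within two kcal/mol. The card's estimate for this reaction, made without it, comes to 12.6 kcal/mol. Computed for this reaction itself, the barrier is 11.5 kcal/mol. This reaction's barrier falls inside the span of eight of ten of the card's barriers. The estimate missed by 1.1 kcal/mol, too high; that is smaller than the card's mean error of 1.6 kcal/mol. At the saddle point, H8-C2: between 1.92 Å and 2.12 Å in eight of ten of the card's reactions, 2.05 Å by the card's estimate, 1.93 Å in the calculation; B8-H8: between 1.24 Å and 1.26 Å in eight of ten of the card's reactions, 1.25 Å by the card's estimate, 1.26 Å in the calculation.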